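`Fc1ccc(/[CH:6]=[S+:9]/[O-:5])cc1.CS[CH:3]=[CH2:2]`

Let us start at the board with the ring of five reacting atoms at the saddle point, C6, S9, O5, C2 and C3, and write beside it the step to which that ring belongs: `Fc1ccc(/[CH:6]=[S+:9]/[O-:5])cc1.CS[CH:3]=[CH2:2]>>CS[C@@H:3]1[C@@H:6](c2ccc(F)cc2)[S:9][O:5][CH2:2]1`. The step drawn here, read from left to right, is a 1,3-dipolar cycloaddition of a sulfine (a thiocarbonyl oxide) to an alkene.

On the left, C6 carries the fluorophenyl ring and is doubly bonded to S9, and S9 carries O5 with its formal negative charge. On the right, the alkene has its methylthio group on C3, and C2 is its methylene end. Two bonds form, C6-C3 and O5-C2. C6-S9 drops to a single bond, and C3-C2 drops to a single bond. As drawn, the product holds a five-membered ring with sulfur and oxygen next to each other, and the methylthio group and the fluorophenyl ring stand on neighbouring carbons.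

The saddle point is the exo one, with the methylthio group as the reference group. It and the minima on both sides are optimised at B3LYP-D3(BJ)/def2-SVP in the gas phase, and every other level we use is a single point on those structures. What does a move away from the geometry's own level do to the barrier? How high is the barrier at each level? And what reaction energy belongs to each? The level is B3LYP-D3(BJ)/def2-SVP in the gas phase and the energies are given in electronic energy, unless something else is named; a barrier is counted from the separated molecules.

We take the dispersion term first. At B3LYP-D3(BJ)/def2-SVP, in electronic energy, the D3(BJ) dispersion term lowers the barrier, counted from the separated molecules, by 10.0 kcal/mol. Next comes the second shift, with the structures left as they are. In electronic energy in the gas phase, the change from B3LYP-D3(BJ)/def2-SVP to M06-2X/6-31G(d)//B3LYP-D3(BJ)/def2-SVP raises the barrier, counted from the separated molecules, by 3.3 kcal/mol.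

Now for the barriers themselves, with the geometry's own level at the head of the line and the other two in the same order. Keeping the structures of the saddle point and of the minima on both sides as B3LYP-D3(BJ)/def2-SVP gave them, the barrier in electronic energy above the separated molecules in the gas phase is 9.3 kcal/mol at B3LYP-D3(BJ)/def2-SVP, 19.4 kcal/mol at B3LYP/def2-SVP and 12.6 kcal/mol at M06-2X/6-31G(d).

We turn to the step as a whole, from the two molecules on the left to the ring on the right. On the board goes a -39.0 kcal/mol reaction energy in electronic energy between the separate, relaxed molecules of the two sides at B3LYP-D3(BJ)/def2-SVP in the gas phase. Beside it we write a -29.5 kcal/mol reaction energy in electronic energy between the separate, relaxed molecules of the two sides at B3LYP/def2-SVP//B3LYP-D3(BJ)/def2-SVP in the gas phase. Last comes a -47.8 kcal/mol reaction energy in electronic energy between the separate, relaxed molecules of the two sides at M06-2X/6-31G(d)//B3LYP-D3(BJ)/def2-SVP in the gas phase. Outside that comparison, ωB97M-V/def2-TZVP, which benchmarks usually find more accurate, gives this step a barrier of 21.2 kcal/mol and a reaction energy of -33.0 kcal/mol on the same geometries.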